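In the reactant of `CC(C)(C)O[C:9](=[CH2:7])[CH-:2][N+:8](C)=[CH2:6]>>CC(C)(C)O[C:9]1=[CH:2][N:8](C)[CH2:6][CH2:7]1`, a tert-butoxy group sits through its oxygen on C9 and a methyl group sits on N8. As drawn, from left to right, this step is a 1,5-electrocyclisation of a C-vinyl azomethine ylide. The reactant is an open-chain molecule, neutral overall, whose five reacting atoms run C7, C9, C2, N8, C6. C7 is a methylene end, double-bonded to C9. C6 is the other methylene end, double-bonded to N8, which bears a formal positive charge. C2 lies between C9 and N8 and bears one hydrogen and a formal negative charge. The product is a five-membered ring made of these same five atoms, with one carbon-carbon double bond and no formal charges. The new bond is C6-C7, which joins the two methylene ends and closes the ring. No link between atoms is gone. C2-C9 rises to a double bond, N8-C6 drops to a single bond, and C9-C7 drops to a single bond. In the product, the double bond C2-C9 bears the ether oxygen at C9 and the ring nitrogen N8 at C2, and C6 and C7 are adjacent ring methylene groups. Reaction energies are differences between the reactant and the product, each at its lowest located minimum; all energies are electronic energies in the gas phase; only the level of the energy changes: the geometries are those of B3LYP-D3(BJ)/def2-SVP. At M06-2X/def2-TZVP this step's reaction energy is -38.3 kcal/mol; at ωB97M-V/def2-TZVP it is -41.8 kcal/mol, a shift of -3.5 kcal/mol. Within the class, over 124 counted steps, shifts run from -4.4 kcal/mol to -2.1 kcal/mol in eight cases of ten, with a median of -3.5 kcal/mol; this step is among those counted and lies inside that span. Given a further step of the class, take 3.5 kcal/mol off the value at M06-2X/def2-TZVP, and the result estimates its reaction energy at ωB97M-V/def2-TZVP, give or take 1.4 kcal/mol, as far as that span reaches from the median; the margin is on the shift between the two levels alone, not on how accurate either level is. On this step -38.3 kcal/mol less 3.5 kcal/mol gives -41.8 kcal/mol, which is the value computed at ωB97M-V/def2-TZVP to the tenth.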